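`[RhH2+:3]<-1<-2(<-[P:4](CC[P:2]1(C(C)C)C(C)C)(C(C)C)C(C)C)(<-[OH]C)<-[CH:5](=[CH2:6]2)c1c(n(/c(=N/S(=O)(c2cc(ccc2)[N+](=O)[O-])=O)s1)C)C>>[RhH+:3]<-1(<-[OH]C)([C@@H:5]([CH3:6])c2c(C)n(/c(s2)=N/S(=O)(=O)c2cccc(c2)[N+]([O-])=O)C)<-[P:2](CC[P:4]1(C(C)C)C(C)C)(C(C)C)C(C)C` The drawing opens at a nitro group on a benzene ring. A sulfonyl group leads from that ring to a nitrogen, and this nitrogen is doubly bonded to a carbon of a five-membered ring holding sulfur and a second nitrogen. Methyl groups sit on the ring nitrogen and on the carbon beside it. The ring carbon next to sulfur carries the vinyl unit C5-C6, and both of its carbons lend electrons side-on to Rh3. The metal also holds H3, a second hydrogen, the oxygen of an alcohol, and P2 and P4, which a two-carbon bridge joins. The ligands on Rh3 at the start include bis(diisopropylphosphino)ethane and methanol. The step is a hydride shift from a cationic rhodium dihydride to the end carbon of a bound alkene. C6-H3 forms, and Rh3-H3 and Rh3-C6 pass into an agostic contact. The origin of energies and coordinates is a neural network potential, OrbMol v2.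

Which way does the alkene lie before the hydrogen moves? The alkene starts lined up with the bond from Rh3 to H3, so no turn is in the barrier. How many arrangements around the metal entered the calculation? One arrangement of the ligands was computed. What charge does the complex carry? The whole is a singly charged cation, treated without a counterion. What holds H3 and C6 at the end? At the end H3 and C6 are held by Rh3 in an agostic contact, which the drawing omits.

How far does the moving hydrogen travel from the metal? Before the step Rh3-H3 is 1.57 Å, at the saddle point 1.62 Å, after the step 1.86 Å. After the step C6-H3 reads 1.18 Å. No length is given for C6-H3 at the transition state, where the method is less certain. How does the metal hold the end carbon along the way? Rh3-C6 is 2.25 Å at the transition state, against 2.27 Å before the step and 2.33 Å after the step. What happens to the alkene carbons and their angle to H3? Before the step C5-C6 is 1.38 Å, at the saddle point 1.42 Å, after the step 1.50 Å, and Rh3-C5 is 2.18 Å in the transition structure and 2.08 Å after the step. At the transition state the angle C5-Rh3-H3 comes to about 80°; it is about 100° before the step and 69° after the step. How do the phosphorus atoms respond? Rh3-P2 is 2.36 Å at the saddle, against 2.42 Å before the step and 2.26 Å after the step, and Rh3-P4 reads 2.31 Å at the saddle point, against 2.27 Å before the step and 2.35 Å after the step.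

OrbMol v2 approximates ωB97M-V/def2-TZVPD, and a small network taught at that level on similar steps corrected its electronic energies. Electronic energies include no zero-point energy, and a hydrogen moves in this step. The zero is the starting minimum, with gas-phase electronic energy. This step has a barrier of 4.0 kcal/mol. The barrier comes from a single initial conformer. Counted from the start, the final form is 2.1 kcal/mol lower. The final form faces 6.1 kcal/mol for the reverse step. The earlier and later steps of the cycle were not calculated.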